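Which bonds have to be made and broken in `c1ccc([N-:5][N+:9]#[CH:8])cc1.C1C[C:2](=[O:7])C1>>c1ccc([N:5]2[N:9]=[CH:8][O:7][C:2]23CCC3)cc1`?

As drawn, from left to right, this step is a 1,3-dipolar cycloaddition of a nitrile imine to a carbonyl group.

Take the new bonds to begin with: there are two, C8-O7 and N5-C2, and neither exists on the left, where the two molecules stand apart. Nothing is severed outright on the way to the right-hand side. O7-C2, the carbonyl bond, drops to a single bond, and C8-N9, drawn triple on the left, is drawn double on the right.

Now the molecules themselves. One partner on the left is the nitrile imine. A phenyl ring stands on N5, which carries the formal negative charge; N5 is bonded to N9, which carries the formal positive charge; and C8, at the far end of the chain, bears one hydrogen. The other partner is cyclobutanone, whose carbonyl carbon C2 stands in a four-membered ring with three methylene groups. The right-hand side is a single molecule with no formal charges. N5, N9, C8, O7 and C2 make up its five-membered ring, and C2 is a spiro centre, the one atom shared by that ring and the four-membered ring. C2 bears N5, O7 and two methylene groups.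

Each reaction energy is taken between the separate, relaxed molecules of the two sides; one set of geometries, optimised at B3LYP-D3(BJ)/def2-SVP, serves both levels; the energies are electronic, in the gas phase. This step's reaction energy is -51.4 kcal/mol at M06-2X/def2-TZVP and -53.1 kcal/mol at ωB97M-V/def2-TZVP; that is a shift of -1.7 kcal/mol. For this class (67 counted steps), the median shift is -2.0 kcal/mol, with eight of ten between -2.9 kcal/mol and -1.3 kcal/mol; among those counted, this step lies inside that span. For a further step in this class, its reaction energy at M06-2X/def2-TZVP less 2.0 kcal/mol stands for the one at ωB97M-V/def2-TZVP, with a margin of 0.9 kcal/mol, that span's farthest reach from its median; the margin is on the shift between the two levels alone, not on how accurate either level is. For this step the rule yields -51.4 kcal/mol less 2.0 kcal/mol, that is -53.4 kcal/mol; at ωB97M-V/def2-TZVP the calculation gives -53.1 kcal/mol, a gap of 0.3 kcal/mol, inside the margin.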